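The bond that forms and the bond that breaks carry this whole step of your coupling: `[Pd+:1](<-[P:2](C1CCCCC1)(C1CCCCC1)C1CCCCC1)(<-[OH:4][B-:5]([c:6]1ccc(F)cc1)(O)O)[c:3]1cc(N2C(=O)N(C)C(C2=O)(C)C)ccc1C#N>>[Pd:1]([c:3]1cc(N2C(=O)N(C(C)(C2=O)C)C)ccc1C#N)([c:6]1ccc(F)cc1)(<-[P:2](C1CCCCC1)(C1CCCCC1)C1CCCCC1)<-[OH:4][B:5](O)O` C6 leaves B5 for Pd1. What happens here is an aryl transfer from boron to palladium (a transmetalation). Pd1 also holds the aryl ring at C3, which carries a cyano group and a hydantoin ring, and it holds the borate through O4. The phosphine is tricyclohexylphosphine, bound through P2. B5 carries O4, the remaining hydroxyl groups and the fluorophenyl ring through C6. The drawing leaves it out, but C6 bridges B5 and Pd1 from the start. Geometries and energies were computed with a neural network potential, OrbMol v2.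

The forecaster, with only the drawing in hand, read the start as a tight ion pair in which the ring of Pd1, O4, B5 and C6 was already assembled and no ligand had to leave. It judged the bond from B5 to C6 electron-rich and polarised toward carbon, with the fluorine on that ring withdrawing too little to matter, while the cationic metal was electrophilic and had an open site. From that it foresaw a modest barrier, spent mostly on pyramidalising C6 and stretching its bond to boron. At the saddle point it pictured C6 bridging metal and boron, with the new bond almost formed and the old one only partly stretched. For the end it counted the loss of charge separation, a strong metal-aryl bond and boron relaxing to a neutral planar acid held weakly through O4. Against that it set the neighbouring aryls, the strong carbon donor opposite the phosphine and the contact already stabilising the start, and it still committed to a clearly downhill step.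

The potential approximates ωB97M-V/def2-TZVPD. Here is what the calculation gave, energies first and bond distances after. The zero is the starting minimum, with gas-phase electronic energy. The path passes a saddle point 11.9 kcal/mol above the start. The barrier is that of one starting conformer. On the barrier the forecaster offered 9.0 kcal/mol, which is 2.9 kcal/mol too low. The step ends 3.5 kcal/mol below its start. The end minimum faces a barrier of 15.4 kcal/mol for the way back. The guess for the end minus the start, -14.0 kcal/mol, ended up 10.5 kcal/mol too low.

At the start Pd1-C6 is 2.33 Å, at the transition state 2.14 Å, at the end 2.03 Å. The forecast of 2.15 Å for the forming bond at the saddle point proved 0.01 Å too long. C6-B5 runs from 1.65 Å at the start to 2.03 Å in the transition state. The guess for the breaking bond at the saddle point, 1.90 Å, lay 0.13 Å too short. Around Pd1, C6 faces P2 and O4 faces C3 in the transition state. The angle P2-Pd1-C6 moves from 177° at the saddle point to 178° at the end. At the start Pd1-O4 is 2.12 Å, at the saddle point 2.15 Å. Pd1-P2 is 2.27 Å at the start, 2.33 Å in the transition state and 2.41 Å at the end. B5-O4 stands at 1.47 Å in the transition structure, against 1.54 Å at the start and 1.40 Å at the end. The sum of the three oxygen-boron-oxygen angles at B5 reads 343° at the transition state, against 329° at the start and 360° at the end. Take all of this as one step of your coupling, looked at alone. Only this one step of the cycle was computed.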